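`FC(F)(F)c1ccc(/[CH:5]=[CH:9]/[CH2:1][SiH3:2])cc1>>FC(F)(F)c1ccc([C@@H:5]([CH:9]=[CH2:1])[SiH3:2])cc1`

`C[Si](C)(C)O/[CH:5]=[CH:9]/[CH2:1][SiH3:2]>>C[Si](C)(C)O[C@H:5]([CH:9]=[CH2:1])[SiH3:2]`

The two reactions shown share their class: either one, taken from left to right as drawn, is a 1,3-silyl shift of an allylsilane.

One group is all that separates the two drawings: the 4-(trifluoromethyl)phenyl member carries a benzene ring with a trifluoromethyl group para to the chain, and the trimethylsiloxy member carries an oxygen bearing a silicon with three methyl groups. On the left-hand side of either reaction stands an open chain of three carbons, C5, C9 and C1. C5 and C9 share a double bond, C1 is a methylene end, and Si2, with its three hydrogens, is bonded to C1. On the right-hand side, Si2 is bonded to C5, and C1 is the terminal carbon of a vinyl group on C5. The right-hand side has the Si2-C5 bond, which the left-hand side lacks, and the Si2-C1 bond is gone. Between the carbons, C1-C9 rises to a double bond and C9-C5 drops to a single bond. The changed group stands on C5 on both sides, directly on an atom whose bonds change. On the left-hand side it sits at the end of the chain opposite Si2; on the right-hand side it shares C5 with Si2, C9 and one hydrogen.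

The reaction energies compared are electronic ones, for the gas phase; one definition serves both members: right-hand side less left-hand side, taken between the reactant and the product, each at its lowest located minimum; the structures of reactants and products were optimised once, at B3LYP-D3(BJ)/def2-SVP, and both levels use them; which member has the lower, that is the more negative, reaction energy is said only for differences above 1.0 kcal/mol.

Taken at B3LYP-D3(BJ)/def2-SVP, the reaction energy is 6.5 kcal/mol in the 4-(trifluoromethyl)phenyl member's case and 8.1 kcal/mol in the trimethylsiloxy member's; the two differ by 1.6 kcal/mol, with the 4-(trifluoromethyl)phenyl member the lower.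

The 4-(trifluoromethyl)phenyl member has a reaction energy of 4.5 kcal/mol at ωB97M-V/def2-TZVP, the trimethylsiloxy member one of 7.3 kcal/mol: a difference of 2.8 kcal/mol, and the 4-(trifluoromethyl)phenyl member lies lower.

The difference, the trimethylsiloxy member's reaction energy less the 4-(trifluoromethyl)phenyl member's, is itself a reaction energy: that of a formal exchange, the trimethylsiloxy member's reaction run forwards and the 4-(trifluoromethyl)phenyl member's run backwards.

The shifts from B3LYP-D3(BJ)/def2-SVP to ωB97M-V/def2-TZVP are -2.0 kcal/mol (the 4-(trifluoromethyl)phenyl member) and -0.8 kcal/mol (the trimethylsiloxy member); the difference between the two changes by 1.2 kcal/mol, from +1.6 kcal/mol to +2.8 kcal/mol.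

For 245 pairs from 186 reactions of the class, a reaction energy shifts by 0.8 kcal/mol in the median, a difference by 0.6 kcal/mol (sizes only); eight in ten differences change by 1.6 kcal/mol at most; ranking is possible at B3LYP-D3(BJ)/def2-SVP for 137 pairs: at ωB97M-V/def2-TZVP the ranking comes out the same in 94, opposite in none, too close to call in 43; that count includes this pair.

Given a further pair from this class, the difference at B3LYP-D3(BJ)/def2-SVP is kept as the estimate at ωB97M-V/def2-TZVP, with 1.6 kcal/mol either way covering eight cases out of ten; of the 137 ranked pairs the ranking survives in 94; one reaction energy alone shifts by 0.8 kcal/mol in the median, more than the 0.6 kcal/mol of a difference but short of double; the 1.6 kcal/mol reflects how the differences scatter, not how accurate either level is.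

Carried over unchanged, this pair's difference would be off by 1.2 kcal/mol, within the 1.6 kcal/mol allowed; the ranking is the same both times: the 4-(trifluoromethyl)phenyl member lies lower at B3LYP-D3(BJ)/def2-SVP and at ωB97M-V/def2-TZVP.

How often such an estimate holds was counted on some computed cases of the class; for further cases it may hold less often.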